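`Br[c:2]1[n:1][n:8][cH:9][n:6][n:4]1.CO[C:7]#[CH:10]`

Four members share one reaction, and the structures as drawn already show where they differ. Each has a six-membered ring of four nitrogens and two carbons, C2 and C9, which stand opposite each other with two nitrogens on either side between them. C9 bears a hydrogen in all four, and C2 bears the group that varies. The partner in all four is `CO[C:7]#[CH:10]`, whose C7 carries a methoxy group and whose C10 carries a hydrogen. The bromo member is drawn as `Br[c:2]1[n:1][n:8][cH:9][n:6][n:4]1.CO[C:7]#[CH:10]>>CO[C:7]1=[CH:10][C@:2]2(Br)[N:1]=[N:8][C@H:9]1[N:6]=[N:4]2`. The other three rings are `OCc1nncnn1`, `CCCc1nncnn1` and `CCc1nncnn1`, belonging to the hydroxymethyl, propyl and ethyl members.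

Two bonds form in each case, C2-C10 and C9-C7. C2 and C9 become the bridgeheads of a bicyclic product such as `CO[C:7]1=[CH:10][C@:2]2(Br)[N:1]=[N:8][C@H:9]1[N:6]=[N:4]2`, with three bridges of two atoms each: C10 and C7, N1 and N8, N4 and N6. In the ring, N4-N6 and N1-N8 rise to double bonds, and C2-N4, C2-N1, N6-C9 and N8-C9 drop to single bonds; in the partner, C7-C10 drops from a triple to a double bond.

The varied group sits directly on a reacting atom, the carbon that bonds to the hydrogen-bearing C10. The methoxy group sits on C7, the atom that bonds to C9. In the bromo member a halogen is attached to C2. In the other three a carbon is attached to C2, and these divide again. The hydroxymethyl member has a hydroxyl group on that carbon, and the ethyl and propyl members carry plain chains of two and three carbons, differing by one methylene unit.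

A forecaster who saw these structures and no numbers ranked the four. The forecaster pictured the ring as the partner that accepts density from the alkyne. It reasoned that the group on C2 would act mainly through its pull or push on the ring. The forecaster expected that the bromo group would withdraw density and give the lowest barrier. It thought that the oxygen of the hydroxymethyl group would make that group a poorer donor than a plain chain. It also thought that the hydroxyl hydrogen might reach toward the methoxy oxygen or a ring nitrogen and stabilize the transition state slightly. The hydroxymethyl member should then come second. The ethyl and propyl groups were expected to donate density to the ring and slow the addition. The forecaster judged that these two would lie very close. It expected that the longer propyl chain would donate slightly more and that the propyl member would have the highest barrier.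

Energies enter at this point. Unless something else is named, an energy here is an electronic energy at ωB97M-V/def2-TZVP on geometries from B3LYP-D3(BJ)/def2-SVP in the gas phase and a barrier is counted from the separated molecules. On the four barriers, the blind forecast that the barriers would rise in the order the bromo member, the hydroxymethyl member, the ethyl member and the propyl member does not hold: in rising order of the barrier in electronic energy above the separated molecules at ωB97M-V/def2-TZVP//B3LYP-D3(BJ)/def2-SVP in the gas phase: the hydroxymethyl member, 13.8 kcal/mol; the bromo member, 15.9 kcal/mol, and the propyl member, 16.2 kcal/mol, and the ethyl member, 16.3 kcal/mol, about the same. The series as a whole covers a range of 2.5 kcal/mol between the lowest and the highest value of the barrier in electronic energy above the separated molecules at ωB97M-V/def2-TZVP//B3LYP-D3(BJ)/def2-SVP in the gas phase in the series.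

Which other quantity moves from member to member beside the barrier? The reaction energy is the plain one to ask about. In rising order of the reaction energy in electronic energy between the separate, relaxed molecules of the two sides at ωB97M-V/def2-TZVP//B3LYP-D3(BJ)/def2-SVP in the gas phase: the hydroxymethyl member, -50.5 kcal/mol, and the bromo member, -49.8 kcal/mol, about the same; the ethyl member, -48.7 kcal/mol, and the propyl member, -48.5 kcal/mol, about the same.

The geometry of the saddle point is the next quantity. Bond orders are Wiberg bond orders in the IAO basis and charges are IAO charges, at B3LYP-D3(BJ)/def2-SVP. The transition state is early in all four members. In rising order of the length of C2-C10 at the transition state: the hydroxymethyl member, 2.17 Å; the ethyl member, 2.21 Å, and the propyl member, 2.21 Å, and the bromo member, 2.23 Å, about the same.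

Each member also has its own balance between the two new bonds. C2-C10 at the transition state of the bromo member, 2.23 Å, is longer than C9-C7, 2.15 Å. C9-C7 and C2-C10 are about equally far along at the transition state of the bromo member. C2-C10 at the transition state of the hydroxymethyl member, 2.17 Å, and C9-C7, 2.19 Å, are about the same, and at the transition state of the hydroxymethyl member, C2-C10 and C9-C7 are about equally far along. The remaining two members have C9-C7 at 2.18 Å at the transition state of the propyl member and C9-C7 at 2.18 Å at the transition state of the ethyl member. At the transition state of the propyl member, C2-C10 and C9-C7 are about equally far along, and at the transition state of the ethyl member, C2-C10 and C9-C7 are about equally far along.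

A further quantity is the charge on C2, the atom that bears the varied group. The saddle points carry 0.11 e on C2 at the transition state of the bromo member, 0.19 e on C2 at the transition state of the hydroxymethyl member and 0.21 e on C2 at the transition state of the propyl member. The ethyl member stands with 0.21 e on C2 at the transition state of the ethyl member. The two carbons of the partner come next. The bromo member has -0.28 e on C10 at the transition state of the bromo member and 0.18 e on C7. The hydroxymethyl member has -0.29 e on C10 at the transition state of the hydroxymethyl member and 0.18 e on C7. The propyl member has -0.29 e on C10 at the transition state of the propyl member and 0.18 e on C7. The ethyl member, lastly, has -0.29 e on C10 at the transition state of the ethyl member and 0.18 e on C7.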